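The groups around the reacting atoms can be read off the labelled reaction `C=C(C(=O)OC)[C@@H]1CC[C@H](C)[C@H]2C(=C(C)C(=O)[C@@H:3]2[C@@H:8](c2cccs2)[O:2][C:5](C)=[O:9])C1>>C=C(C(=O)OC)[C@@H]1CC[C@H](C)[C@H]2C(=C(C)C(=O)/[C:3]2=[CH:8]\c2cccs2)C1.C[C:5](=[O:2])[OH:9]`. In the reactant, C3 is a ring carbon bonded to the ketone carbonyl carbon, to a second ring carbon, to H3 and to C8. C8 stands outside the ring and carries a hydrogen, a thiophene ring and the acetate oxygen O2. O2 is bonded to C5, which bears a methyl group and the carbonyl oxygen O9. H3 and O9 belong to one molecule, linked through the chain C3, C8, O2 and C5. As drawn, the step is a loss of acetic acid from an acetate. One bond forms and two break: O9-H3 forms, while C8-O2 and C3-H3 break. Between the drawn sides, C3-C8 becomes a double bond, O2-C5 rises to a double bond and C5-O9 becomes single. The acetate thus gives up O2 to become the carbonyl oxygen of acetic acid, and O9 becomes its hydroxyl oxygen.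

What does the transition state look like, and where does H3 stand between C3 and O9? How long is C8-O2 there? The optimised reactant has a C3-H3 separation of 1.09 Å at the path's reactant end and C8-O2 measuring 1.46 Å at the start of the path. The saddle point shows an O9-H3 distance of 1.38 Å and C8-O2 at 2.17 Å and C3-H3 at 1.28 Å. In the acetic acid, the calculation gives O9-H3 measuring 0.98 Å at the product end.

How much bonding does each changing bond carry at the transition state? Here, Wiberg bond orders are those of GFN2-xTB. Around H3 the structure has a C3-H3 bond order of 0.49 at the saddle point and an O9-H3 bond order of 0.31. At C8 the bonds show a C8-O2 bond order of 0.20 and a C3-C8 bond order of 1.23. At C5 the acetate bonds show an O2-C5 bond order of 1.51 and a C5-O9 bond order of 1.41.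

What is the barrier, and where does the step finish in energy? For the energies, the measure is gas-phase electronic energy, from the reactant-side minimum. The source of the energies and structures is a neural network potential, OrbMol v2. The potential stands in for ωB97M-V with def2-TZVPD. A small network taught on like steps at the potential's target DFT level adjusted the electronic energies and left the geometries unchanged. The computation gives a 42.7 kcal/mol barrier for this step. The step closes with a reaction energy of 2.4 kcal/mol from one end of the path to the other, with the products together as one complex. The barrier is that of one starting conformer. The electronic energies contain no zero-point energy, and a hydrogen moves in this step.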